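The bonds that change are read off the drawn reaction `CC(C)(C)O/[CH:4]=[CH:3]/[O:6][CH2:8]/[CH:1]=[CH:7]\C>>CC(C)(C)O[C@@H:4]([C@@H:7](C)[CH:1]=[CH2:8])[CH:3]=[O:6]`. The reactant is an allyl vinyl ether: a butenyl group is joined through oxygen to a vinyl unit that carries a tert-butoxy group at its other end. The product is an aldehyde with a terminal vinyl group. C4-C7 forms and O6-C8 breaks, within a chair-shaped ring of six reacting atoms at the transition state.

The Wiberg bond orders (IAO basis, at B3LYP-D3(BJ)/def2-SVP) of the bonds that change, each at the reactant end of the path, at the transition state and at the product end: C4-C7 0.00, 0.25, 0.95; O6-C8 0.93, 0.39, 0.00; C3-O6 1.04, 1.43, 1.94; C8-C1 1.02, 1.42, 1.97; C4-C3 1.81, 1.42, 0.95; C1-C7 1.91, 1.50, 1.02.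

O6-C8 is the bond between the ether oxygen and the allylic methylene group, and C4-C7 joins the vinyl carbon bearing the tert-butoxy group to the methyl-bearing alkene carbon of the butenyl chain. According to the calculation, of the bonds that form or break, O6-C8, which breaks, has come furthest at the transition state, 59% of its change in bond order, and C4-C7, which forms, least, 27%.

Over the bonds that form or break (C4-C7 and O6-C8), and not over those that only change their order, the synchronicity at the transition state comes to 0.62; at 1 all of them would have gone through the same share of their change in bond order.

In the mode that belongs to the single imaginary frequency of 368i cm-1 at the transition state, O6-C8 has the largest share of the stretching of the two forming and breaking bonds: 61%.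

Atom by atom, the IAO charge, at B3LYP-D3(BJ)/def2-SVP, in e at the reactant end of the path, the transition state, the product end: C4 0.01, 0.02, 0.05; C3 0.01, 0.10, 0.25; O6 -0.35, -0.42, -0.37; C8 -0.04, -0.16, -0.29; C1 -0.17, -0.17, -0.12; C7 -0.11, -0.08, -0.09.

C8 is the methylene carbon of the reactant, bonded there to O6 and to the alkene carbon C1; in the product it is the terminal carbon of the vinyl group. In the computed charges, among the labelled atoms C8 has become more negative by 0.12 e on the way to the transition state, more than any other.

Added up over the changing bonds that end at one atom, the Wiberg orders at the reactant end of the path, at the transition state and at the product end come to: C8 (O6-C8 and C8-C1): 1.95, 1.81, 1.97, lowest at the transition state.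

For this rearrangement of the tert-butoxy-substituted allyl vinyl ether to the aldehyde, the calculation gives a barrier in electronic energy above the reactant at its lowest located minimum at ωB97M-V/def2-TZVP//B3LYP-D3(BJ)/def2-SVP in the gas phase that comes to 28.2 kcal/mol.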